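Start with the drawing, and read off which groups sit on the reacting atoms: `COC[C:8]([C:6](C)=[O:2])=[C:7](C)[CH3:9]>>COC/[C:8](=[C:6](\C)[OH:2])[C:7](C)=[CH2:9]`. What does C8 carry? It has a methoxymethyl group, a bond to the carbonyl carbon C6 and a double bond to C7. C6 bears a methyl group and the carbonyl oxygen O2. C7 bears two methyl groups, and one of them is C9, the carbon that holds H9. How are these atoms linked? The chain runs C9, C7, C8, C6, O2, with H9 on C9 at one end and O2 at the other.

As drawn, from left to right, this step is a [1,5] sigmatropic shift of hydrogen from a methyl group, cis to the carbonyl group, to the oxygen of an enone or enal, giving a dienol.

Which bonds have to change? One bond breaks, C9-H9, and one forms, O2-H9. Along the chain, C6-O2 drops to a single bond and C7-C8 drops to a single bond. C8-C6 rises to a double bond, and C9-C7 rises to a double bond. And what does the product, `[CH2:9]=[C:7](C)/[C:8](COC)=[C:6](/C)[OH:2]`, have that is new? O2 now bears the former H9 as a hydroxyl group on C6, C9 is a methylene end on C7, and C8 is doubly bonded to the hydroxyl-bearing carbon.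

Harmonic frequencies, geometries and energies all come from B3LYP-D3(BJ)/def2-SVP; an ideal gas, 1 atm, 298.15 K; both barriers are heights above the reactant at its lowest located minimum; throughout this class one molecule passes through the saddle point. To the electronic barrier are added the changes in zero-point energy and thermal enthalpy and the entropy term, which is minus the temperature times the change in entropy. For this step the calculation gives 26.4 kcal/mol in electronic energy and 24.5 kcal/mol in free energy: its correction is -1.9 kcal/mol. With 225 of the class's steps counted the median correction is -1.6 kcal/mol; four in five range from -2.0 kcal/mol to -1.2 kcal/mol; the step told here lies inside that range. With only the electronic barrier of a further step in hand: take off 1.6 kcal/mol, keep 0.4 kcal/mol as margin; at least four of five counted steps lay inside. Checked on this step itself: 24.8 kcal/mol from the rule, 24.5 kcal/mol from the calculation, a distance of 0.3 kcal/mol, inside the margin.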